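Let us stay at the reactant end for a while and read what is on the board: `CC(C)/[CH:1]=[S+:7]/[O-:5].Fc1cccc([CH:4]=[CH2:8])c1>>CC(C)[C@@H:1]1[S:7][O:5][CH2:8][C@@H:4]1c1cccc(F)c1`. We have two separate molecules here. In the molecule on the left, C1 carries a hydrogen and an isopropyl group and is double-bonded to S7. S7 holds a formal positive charge and is singly bonded to O5, which holds a formal negative charge. So C1, S7 and O5 make a chain of three atoms, with C1 and O5 at its ends. In the other molecule, C4 is double-bonded to C8. C4 carries a hydrogen and a phenyl ring with a fluorine in the meta position, and C8 is a methylene end.

Now we look across the arrow. The product is a five-membered ring. Walking round it we meet C1, S7, O5, C8 and C4, and then C1 again. The isopropyl group stays on C1 and the aryl ring stays on C4. The formal charges are gone from S7 and O5. Two bonds form: C1-C4 closes one side of the ring and O5-C8 closes the other. C1-S7 drops to a single bond, and C4-C8 drops to a single bond.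

As drawn, from left to right, this step is a 1,3-dipolar cycloaddition of a sulfine (a thiocarbonyl oxide) to an alkene.

To follow these atoms along the path, we put two conventions on the board. What follows is electronic energy at B3LYP-D3(BJ)/def2-SVP in the gas phase wherever nothing else is named, with each barrier counted from the complex of the two partners. The bond orders are of Wiberg's kind, in the IAO basis and the charges are IAO charges.

How far apart do C1 and C4 stand on the path, and O5 and C8? In the calculation, at 3% of the stretch of the path in which the bonds change the electronic energy at B3LYP-D3(BJ)/def2-SVP in the gas phase is 5.5 kcal/mol above the complex of the two partners, with C1-C4 at 2.78 Å (bond order 0.04), O5-C8 at 2.55 Å (0.07).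

Where along the path does the transition state lie? The transition state lies at 50% of the stretch of the path in which the bonds change. How far have the bond changes come there? Judged by how far the bond changes have come, the transition state is early. How high does the path climb to reach it? The computed path has a barrier in electronic energy above the complex of the two partners at B3LYP-D3(BJ)/def2-SVP in the gas phase that comes to 15.7 kcal/mol. Beside it stands a barrier in electronic energy above the complex of the two partners at ωB97M-V/def2-TZVP//B3LYP-D3(BJ)/def2-SVP in the gas phase that comes to 23.9 kcal/mol.

The path runs in one stage.

We go back to the same two pairs of atoms, now as C1-C4 and O5-C8. What lengths and orders do C1-C4 and O5-C8 reach on the other side of the saddle point? On the computed path, at 98% of the stretch of the path in which the bonds change the electronic energy at B3LYP-D3(BJ)/def2-SVP in the gas phase is 17.0 kcal/mol below the complex of the two partners, with C1-C4 at 1.76 Å (bond order 0.89), O5-C8 at 1.46 Å (0.94). The point at 98% of that stretch is not the path's end: its energy stands 12.3 kcal/mol above the minimum at the product end of the path. The calculation gives a -29.3 kcal/mol reaction energy in electronic energy between the minima at the two ends of the path at B3LYP-D3(BJ)/def2-SVP in the gas phase. Oxidised sulfur needs a larger basis than def2-SVP. B3LYP-D3(BJ)/def2-SVP puts this step's reaction energy too low: on the same geometries ωB97M-V/def2-TZVP gives -23.4 kcal/mol.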